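New bonds in `COC(=O)[C:3](S(C)(=O)=O)=[N+:7]=[N-:4].CO[C:8]#[CH:9]>>COC(=O)[C@:3]1(S(C)(=O)=O)[N:7]=[N:4][CH:9]=[C:8]1OC`: C3-C8 and N4-C9. As drawn, from left to right, this step is a 1,3-dipolar cycloaddition of a diazo compound to an alkyne.

Bonds to break outright: none. No atom leaves either molecule, and every atom of both reactants ends up in the one product. The old bonds change multiplicity instead. C3-N7, double in the diazo compound, drops to a single bond. C8-C9, a triple bond in the alkyne, is a double bond in the product.

Left side, molecule one: C3 is the diazo carbon and carries an ester group, bonded through its carbonyl carbon, and a methylsulfonyl group, bonded through sulfur. The chain runs from C3 to N7 to N4, with a formal plus charge on N7 and a formal minus charge on N4. Left side, molecule two: a terminal alkyne with a methoxy group on C8 and a hydrogen on C9.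

The orientation as drawn: the diazo carbon C3 binds C8, the methoxy-bearing end, and the terminal nitrogen N4 binds C9, the hydrogen-bearing end.

Right side: one neutral molecule, a five-membered ring of three carbons and two nitrogens, with no formal charges anywhere. Read from C3, the ring runs through N7, N4, C9 and C8 and back to C3. N7 and N4 share the ring's nitrogen-nitrogen double bond. C3 now has four single bonds, to N7, C8, the ester carbon and sulfur, and it is drawn with one defined configuration.

Reaction energies are differences between the separate, relaxed molecules of the two sides; the geometries come from B3LYP-D3(BJ)/def2-SVP and stay the same at both levels; all energies are electronic energies in the gas phase. From B3LYP/def2-SVP to B3LYP-D3(BJ)/def2-SVP this step's reaction energy goes from -50.4 kcal/mol to -59.0 kcal/mol; the shift is -8.6 kcal/mol. In this class, with 479 steps counted, the same change of level shifts the reaction energy by -7.3 kcal/mol in the median, by -9.5 kcal/mol to -5.5 kcal/mol in eight of ten; this step is among those counted and lies inside that span. For a further step of this class, its reaction energy at B3LYP/def2-SVP less 7.3 kcal/mol stands for the one at B3LYP-D3(BJ)/def2-SVP, with a margin of 2.2 kcal/mol, as far as that span reaches from the median; the margin is on the shift between the two levels alone, not on how accurate either level is. On this step: -50.4 kcal/mol less 7.3 kcal/mol gives -57.7 kcal/mol; at B3LYP-D3(BJ)/def2-SVP the calculation gives -59.0 kcal/mol; 1.3 kcal/mol apart, inside the margin.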